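What is the barrier of the step below, when one saddle point can be quoted as several correct numbers?

The reacting atoms of `Cl[C:5]1=[CH:8]C[CH:6]=[CH:1]1.Clc1ccccc1[CH:2]=[O:7]>>Clc1ccccc1[C@@H:2]1[C@@H:6]2C[C@@H:8]([C:5](Cl)=[CH:1]2)[O:7]1` form a ring of six atoms, C6, C1, C5, C8, O7 and C2, and the transition state is exo. The diene is a five-membered ring in which a methylene group links C8 and C6, and C5 carries a chlorine atom. In the other molecule C2 and O7 are joined by a double bond, and C2 bears a chlorinated benzene ring. Two bonds form, C6-C2 and C8-O7. C2-O7 drops to a single bond, C6-C1 drops to a single bond, C5-C8 drops to a single bond, and C1-C5 rises to a double bond. The step drawn here, read from left to right, is a hetero-Diels-Alder reaction of a diene with a heterodienophile.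

How high does this reorganisation stand, in which kind of energy, and above which zero? For the answer, unless something else is named, barriers are counted from the separated molecules and given in electronic energy, in the gas phase, at ωB97M-V/def2-TZVP//B3LYP-D3(BJ)/def2-SVP. On that convention the step has a barrier that comes to 20.1 kcal/mol in electronic energy above the separated molecules at ωB97M-V/def2-TZVP//B3LYP-D3(BJ)/def2-SVP in the gas phase.

The bare electronic energy is the start of a series of kinds of energy. The next kind brings in the zero-point energy, and the step then has a barrier that comes to 22.0 kcal/mol in electronic energy with zero-point energy above the separated molecules at ωB97M-V/def2-TZVP//B3LYP-D3(BJ)/def2-SVP in the gas phase. Enthalpy is next, with a barrier that comes to 21.2 kcal/mol in enthalpy above the separated molecules at ωB97M-V/def2-TZVP//B3LYP-D3(BJ)/def2-SVP in the gas phase. The free energy of activation is the difference in free energy between the transition state and the reactants in their standard state, the quantity that enters the rate constant. Taken with harmonic modes, the step has a barrier that comes to 35.6 kcal/mol in free energy (harmonic, 1 atm) above the separated molecules at ωB97M-V/def2-TZVP//B3LYP-D3(BJ)/def2-SVP in the gas phase. Low modes are the next setting: their treatment after Grimme gives a barrier that comes to 36.4 kcal/mol in free energy (low modes after Grimme, 1 atm) above the separated molecules at ωB97M-V/def2-TZVP//B3LYP-D3(BJ)/def2-SVP in the gas phase. The standard state comes last, with a barrier that comes to 33.7 kcal/mol in free energy (harmonic, 1 M) above the separated molecules at ωB97M-V/def2-TZVP//B3LYP-D3(BJ)/def2-SVP in the gas phase. The same change of standard state on the treatment after Grimme gives a barrier that comes to 34.5 kcal/mol in free energy (low modes after Grimme, 1 M) above the separated molecules at ωB97M-V/def2-TZVP//B3LYP-D3(BJ)/def2-SVP in the gas phase.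

From where is the barrier counted? All of these start from the separated molecules. The two partners also form a complex. Counted from it, the step has a barrier that comes to 26.1 kcal/mol in electronic energy above the complex of the two partners at ωB97M-V/def2-TZVP//B3LYP-D3(BJ)/def2-SVP in the gas phase. In free energy the same zero gives a barrier that comes to 30.3 kcal/mol in free energy (harmonic, 1 atm) above the complex of the two partners at ωB97M-V/def2-TZVP//B3LYP-D3(BJ)/def2-SVP in the gas phase. Counted from the complex of the two partners the barrier in electronic energy at B3LYP-D3(BJ)/def2-SVP in the gas phase is 8.4 kcal/mol higher than counted from the separated molecules. Keep basis-set superposition in mind: with a double-zeta basis, partners that sit close use each other's basis functions, so the complex and the saddle point both come out a few kcal/mol too low relative to the separated molecules.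

Where does the step lead? The path shows a -0.4 kcal/mol reaction energy in electronic energy between the minima at the two ends of the path at B3LYP-D3(BJ)/def2-SVP in the gas phase. The path ends with a -6.1 kcal/mol reaction energy in electronic energy between the minima at the two ends of the path at ωB97M-V/def2-TZVP//B3LYP-D3(BJ)/def2-SVP in the gas phase.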